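The forecaster pictured a group transfer around a ring of reacting atoms as soon as it saw the two reactants. Before you hear the rest of that reasoning, look at the drawings yourself.

In `C[O:3]/[C:2](CO)=[N:5]\[H]` the carbon C2 carries the methoxy oxygen O3, a hydroxymethyl group and a double bond to N5, and N5 carries H5. In `C[C:6]#[CH:9]` the triple bond joins C6, which bears a methyl group, and the terminal carbon C9. The products are `OC[C:2]#[N:5]`, a nitrile that keeps the hydroxymethyl group, and `C[C:6](=[CH2:9])[O:3]C`, where O3 is bonded to C6 and the former H5 to C9.

What must change between these pictures? Two bonds form: C9-H5 forms and C6-O3 forms. Two bonds break: N5-H5 breaks and C2-O3 breaks. C2 and N5 are drawn with a double bond in the reactant and with a triple bond in the product. C6 and C9 are drawn with a triple bond in the reactant and with a double bond in the product. At the transition state the reacting atoms form a ring of six atoms.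

Now back to the reasoning from the drawings alone. How high would the barrier be? The forecaster reasoned that the alkyne carries nothing to activate it and would have to bend. It reasoned that the methoxy oxygen would have to give up a strong, conjugated carbon-oxygen bond while attacking as a weak nucleophile. The forecaster thought that placing the hydrogen on the terminal carbon should help, since positive charge could then build at the methyl-bearing carbon. The hydroxymethyl group was thought to matter little. The forecaster judged the barrier by comparison with transfers of the same kind to alkynes that bear no activating group.

And the geometry? The forecaster pictured H5 shared about evenly between N5 and C9 at the saddle point. From that picture it reasoned toward a stretched contact between H5 and C9. The forecaster expected the contact between O3 and C6 to be long at the saddle point. With the hydrogen shared and the heavy-atom bonds partly exchanged, the forecaster judged that the transition state would be central.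

Bond orders (Wiberg, IAO basis) and IAO charges are ours, at B3LYP-D3(BJ)/def2-SVP on the geometries of the RGD1 data set. The saddle point and the energies are that set's own: electronic energies at B3LYP-D3/TZVP in the gas phase, each side as the set optimised it, each molecule on its own. The set assigned the saddle point to this reaction with a trained classifier, and it reports no path followed from it at a DFT level.

Where does the hydrogen sit? The optimised saddle point has N5-H5 at 1.29 Å at the transition state and C9-H5 at 1.38 Å. On that new bond to carbon: the forecast of 1.35 Å for C9-H5 was 0.03 Å too short, which counts as a hit.

Now turn to the oxygen. In the same structure you find C2-O3 at 1.77 Å and C6-O3 at 2.02 Å. The forecast of 2.05 Å for C6-O3 was 0.03 Å too long, which counts as a hit.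

Lengths are one view of the ring; bond orders are another. How far has each bond come? For the two forming bonds, C9-H5 has made 44% of its change in bond order, and C6-O3 has made 33% of its change in bond order. For the two breaking bonds, N5-H5 has made 51% of its change in bond order, and C2-O3 has made 52% of its change in bond order. Of the two bonds that O3 takes part in, at the transition state, C2-O3 is further along than C6-O3. The two multiple bonds of the ring show a C2-N5 bond order of 2.34 at the transition state and a C6-C9 bond order of 2.28. Across the ring, the four forming and breaking bonds have made 45% of their change in bond order on average, and the calculation adds a synchronicity of 0.91 at the transition state. As to where that places the saddle point between the two sides, the blind forecast that the transition state would be central holds: the transition state is central.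

That leaves the energies. Between the two sides the calculation finds a reaction energy of -18.2 kcal/mol. The way back has a 73.7 kcal/mol reverse barrier above the separate products. And the forward climb, the number you have been waiting for? It comes out as a barrier above the separate reactants that comes to 55.5 kcal/mol. For this height, the blind forecast of 50.0 kcal/mol for the barrier was 5.5 kcal/mol too low. A second calculation, at the more reliable ωB97M-V/def2-TZVP//B3LYP-D3(BJ)/def2-SVP and with each molecule at its lowest located minimum, gives this step a forward barrier of 63.4 kcal/mol.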